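`N#Cc1ccc([N:4]=[N+:3]=[N-:9])cc1.C/[CH:6]=[CH:2]\OC(F)(F)F`

N4-C2 and N9-C6, as drawn in `N#Cc1ccc([N:4]=[N+:3]=[N-:9])cc1.C/[CH:6]=[CH:2]\OC(F)(F)F>>C[C@H:6]1[N:9]=[N:3][N:4](c2ccc(C#N)cc2)[C@H:2]1OC(F)(F)F`, are the two bonds that form. Nothing breaks outright: C2-C6 drops to a single bond, and N4-N3 drops to a single bond. N4 is the azide nitrogen that carries the aryl ring with its cyano group, N9 is the terminal azide nitrogen, and N3 sits between them. C2 and C6 are the two alkene carbons, and C6 carries the methyl group. Closing both new bonds gives a ring of five atoms: N4, N3, N9, C6 and C2.

Note to self on the pair: the azide `N#Cc1ccc(N=[N+]=[N-])cc1` stays put, and one group changes. That group sits on C2, directly on an atom that gains a bond. In `C/[CH:6]=[CH:2]\OC(F)(F)F` C2 carries the trifluoromethoxy group, attached through its oxygen. In `C/[CH:6]=[CH:2]\CC#N` C2 carries the cyanomethyl group, attached through a methylene carbon with the cyano group on that carbon.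

Open questions. What does this swap on C2 do to the barrier? At the transition state, how far has N4-C2 come in each member, the bond on the carbon that carries the group? How far has N9-C6 come, at the other carbon? Where along the path does the saddle point sit? And where does each step end?

A note on the energies: unless something else is named, barriers are counted from the separated molecules and given in electronic energy, in the gas phase, at ωB97M-V/def2-TZVP//B3LYP-D3(BJ)/def2-SVP. For this pair, from the trifluoromethoxy member to the cyanomethyl member the barrier in electronic energy above the separated molecules at ωB97M-V/def2-TZVP//B3LYP-D3(BJ)/def2-SVP in the gas phase goes down by 2.1 kcal/mol, from 21.0 kcal/mol to 18.9 kcal/mol.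

On to the transition states, with N4-C2 as the bond to look at, the one that ends on the substituted carbon, and then N9-C6. How far a bond has come is a share of its change in bond order, and bond orders are Wiberg bond orders in the IAO basis, at B3LYP-D3(BJ)/def2-SVP. Side by side, the two members are about the same in the mean share of their change in bond order that the two forming bonds have made, the share of its change in bond order that N4-C2 has made, the share of its change in bond order that N9-C6 has made and the synchronicity, all at the transition state. As for the place on the path, the transition state is early in both members.

Next, the end of the step. Both products hold the ring with the group still on C2, now bonded to N4 as well, and with C6 bonded to N9. At that end, the reaction energy in electronic energy between the separate, relaxed molecules of the two sides at ωB97M-V/def2-TZVP//B3LYP-D3(BJ)/def2-SVP in the gas phase for the cyanomethyl member, -32.2 kcal/mol, is higher than that for the trifluoromethoxy member, -33.5 kcal/mol.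

The geometry's own level goes last: the barrier in electronic energy above the separated molecules at B3LYP-D3(BJ)/def2-SVP in the gas phase for the trifluoromethoxy member, 14.2 kcal/mol, is higher than that for the cyanomethyl member, 12.1 kcal/mol.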